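`FC(F)[CH2:4][OH:5].Fc1cccc(C[CH:7]=[O:8])c1`

Let us look at what stands on the board. C4 carries the hydroxyl oxygen O5 with its hydrogen H5, a hydrogen H4 and a difluoromethyl group. C7 is the carbonyl carbon of the second molecule, double-bonded to O8, and next to it a methylene links it to a fluorophenyl ring. The drawing we have is `FC(F)[CH2:4][OH:5].Fc1cccc(C[CH:7]=[O:8])c1>>FC(F)[CH:4]=[O:5].Fc1cccc(C[CH2:7][OH:8])c1`. The step drawn here, read from left to right, is an uncatalysed transfer of two hydrogens from an alcohol to a carbonyl group.

Reading across, H4-C4 breaks and H4-C7 forms, while O5-H5 breaks and H5-O8 forms. C4-O5 rises to a double bond and C7-O8 drops to a single bond.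

The forecaster reasoned that the difluoromethyl group would make C4 a poor hydride source. It expected the two fluorines to destabilise the new carbonyl at C4, and it judged that the surroundings of C7 would neither help nor hurt much. The forecaster concluded that the exchange should lose stability and run uphill. The forecaster argued that moving a hydride and a proton between neutral partners would demand a tight cyclic geometry, with positive charge at C4 and negative charge at O8. It reasoned that no polar medium would relieve these charges and that the difluoromethyl group would aggravate the one at C4. The forecaster concluded that the barrier should lie above that of an unsubstituted pair.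

Now we need an energy. The setting, unless another is named: electronic energy, ωB97M-V/def2-TZVP//B3LYP-D3(BJ)/def2-SVP, the gas phase, with a barrier measured from the separated molecules. How high is the saddle point? The calculation gives a barrier of 31.4 kcal/mol at ωB97M-V/def2-TZVP//B3LYP-D3(BJ)/def2-SVP in the gas phase, in electronic energy, above the separated molecules. For the height of the climb, the blind forecast of 42.0 kcal/mol for the barrier in electronic energy above the separated molecules at ωB97M-V/def2-TZVP//B3LYP-D3(BJ)/def2-SVP in the gas phase lies 10.6 kcal/mol over the calculated value.

But we can also start from the complex of the two partners. That zero brings us to a barrier of 39.3 kcal/mol at ωB97M-V/def2-TZVP//B3LYP-D3(BJ)/def2-SVP in the gas phase, in electronic energy, above the complex of the two partners. Counted from the complex of the two partners the barrier in electronic energy at B3LYP-D3(BJ)/def2-SVP in the gas phase is 12.5 kcal/mol higher than counted from the separated molecules. One caution: in a basis of this size each partner borrows the other's basis functions once the two are close, which lowers the complex and the transition state by a few kcal/mol against the separated molecules (basis-set superposition).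

Now we keep the geometries and change the method. On the geometries optimised at B3LYP-D3(BJ)/def2-SVP, the saddle point's and those of the minima on both sides, the barrier in electronic energy above the separated molecules in the gas phase comes to 20.9 kcal/mol at B3LYP-D3(BJ)/def2-SVP, 23.6 kcal/mol at B3LYP-D3(BJ)/6-31G(d), 24.8 kcal/mol at PBE0-D3(BJ)/def2-TZVP, 30.5 kcal/mol at ωB97X-D/def2-TZVP and 31.4 kcal/mol at ωB97M-V/def2-TZVP. Taking the shifts one at a time, in electronic energy in the gas phase, the change from B3LYP-D3(BJ)/def2-SVP to B3LYP-D3(BJ)/6-31G(d)//B3LYP-D3(BJ)/def2-SVP raises the barrier, counted from the separated molecules, by 2.7 kcal/mol. Next, in electronic energy in the gas phase, the change from B3LYP-D3(BJ)/def2-SVP to PBE0-D3(BJ)/def2-TZVP//B3LYP-D3(BJ)/def2-SVP raises the barrier, counted from the separated molecules, by 3.9 kcal/mol. And in electronic energy in the gas phase, the change from B3LYP-D3(BJ)/def2-SVP to ωB97X-D/def2-TZVP//B3LYP-D3(BJ)/def2-SVP raises the barrier, counted from the separated molecules, by 9.6 kcal/mol.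

Last, we put a continuum around the molecules. At B3LYP-D3(BJ)/def2-SVP, in electronic energy, a conductor-like polarizable continuum model of acetonitrile in place of the gas phase raises the barrier, counted from the separated molecules, by 2.6 kcal/mol, and at B3LYP-D3(BJ)/def2-SVP, in electronic energy, the SMD (solvation model based on density) continuum model of acetonitrile in place of the gas phase raises the barrier, counted from the separated molecules, by 1.7 kcal/mol. Then the other medium: at B3LYP-D3(BJ)/def2-SVP, in electronic energy, a conductor-like polarizable continuum model of toluene in place of the gas phase raises the barrier, counted from the separated molecules, by 1.5 kcal/mol, and at B3LYP-D3(BJ)/def2-SVP, in electronic energy, the SMD (solvation model based on density) continuum model of toluene in place of the gas phase raises the barrier, counted from the separated molecules, by 1.2 kcal/mol.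

Where does the step lead? The path has a 12.5 kcal/mol reaction energy at ωB97M-V/def2-TZVP//B3LYP-D3(BJ)/def2-SVP in the gas phase, in electronic energy, between the minima at the two ends of the path. Our geometry's method gives a 12.9 kcal/mol reaction energy at B3LYP-D3(BJ)/def2-SVP in the gas phase, in electronic energy, between the minima at the two ends of the path. The step also carries a 6.5 kcal/mol reaction energy at ωB97M-V/def2-TZVP//B3LYP-D3(BJ)/def2-SVP in the gas phase, in electronic energy, between the separate, relaxed molecules of the two sides. The blind forecast of 6.0 kcal/mol for the reaction energy in electronic energy between the separate, relaxed molecules of the two sides at ωB97M-V/def2-TZVP//B3LYP-D3(BJ)/def2-SVP in the gas phase lies 0.5 kcal/mol under the calculated value and counts as a hit.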